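Look first at what sits on the reacting atoms in `COC(=O)C[C:3]#[C:5][CH2:4][O:8][C:6](C)=[CH2:7]`. C6 carries a methyl group and is double-bonded to the methylene end C7. O8 ties C6 to C4, a methylene next to the alkyne carbon C5. At the other end of the triple bond, C3 carries a methylene that leads on to the ester group. What happens to all this? Here is the step as drawn: `COC(=O)C[C:3]#[C:5][CH2:4][O:8][C:6](C)=[CH2:7]>>COC(=O)C[C:3]([CH2:7][C:6](C)=[O:8])=[C:5]=[CH2:4]`. The step drawn here, read from left to right, is a propargyl Claisen-type [3,3]-sigmatropic rearrangement to an allene.

Now read the two sides against each other. C7-C3 forms and O8-C4 breaks. C6-O8 rises to a double bond, C7-C6 drops to a single bond, C3-C5 drops to a double bond and C4-C5 rises to a double bond. At the transition state, C3, C5, C4, O8, C6 and C7 form a ring of six atoms. On the product side you find a ketone at C6 and an allene across C3, C5 and C4.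

What would you expect from the structures alone? The forecaster reasoned that the linear alkyne would have to bend to reach the cyclic transition state. It judged the ester-bearing methylene on C3 a spectator that should leave the barrier alone. It expected no polar or anionic acceleration either. For the energy of the step, the forecaster reasoned that the new carbonyl would pull the reaction clearly downhill. It thought that the change from alkyne to allene would temper that pull.

How high is the climb, then? One convention comes first: unless the sentence names something else, read every energy as electronic energy at ωB97M-V/def2-TZVP on geometries from B3LYP-D3(BJ)/def2-SVP in the gas phase and every barrier as measured from the reactant at its lowest located minimum. The calculation gives a 30.1 kcal/mol barrier at ωB97M-V/def2-TZVP//B3LYP-D3(BJ)/def2-SVP in the gas phase, in electronic energy, above the reactant at its lowest located minimum. The blind forecast of 31.0 kcal/mol for the barrier in electronic energy above the reactant at its lowest located minimum at ωB97M-V/def2-TZVP//B3LYP-D3(BJ)/def2-SVP in the gas phase proved 0.9 kcal/mol too high, which counts as a hit.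

From where do you count? You can also start the count on the path itself. The same saddle point then carries a 27.2 kcal/mol barrier at ωB97M-V/def2-TZVP//B3LYP-D3(BJ)/def2-SVP in the gas phase, in electronic energy, above the minimum at the reactant end of the path.

What if you keep the geometries and change the level? On the geometries optimised at B3LYP-D3(BJ)/def2-SVP, the saddle point's and those of the minima on both sides, the barrier in electronic energy above the reactant at its lowest located minimum in the gas phase comes to 25.3 kcal/mol at B3LYP-D3(BJ)/def2-SVP, 25.5 kcal/mol at B3LYP-D3(BJ)/def2-TZVP, 26.2 kcal/mol at PBE0-D3(BJ)/def2-TZVP, 30.8 kcal/mol at ωB97X-D/def2-TZVP and 30.1 kcal/mol at ωB97M-V/def2-TZVP. What does each move amount to? With B3LYP-D3(BJ)/def2-SVP as the reference, B3LYP-D3(BJ)/def2-TZVP//B3LYP-D3(BJ)/def2-SVP moves the barrier, counted from the reactant at its lowest located minimum, by no more than 0.2 kcal/mol, in electronic energy in the gas phase: the two values count as about the same. Next, with B3LYP-D3(BJ)/def2-SVP as the reference, PBE0-D3(BJ)/def2-TZVP//B3LYP-D3(BJ)/def2-SVP moves the barrier, counted from the reactant at its lowest located minimum, by no more than 0.9 kcal/mol, in electronic energy in the gas phase: the two values count as about the same. Then, with B3LYP-D3(BJ)/def2-SVP as the reference, ωB97X-D/def2-TZVP//B3LYP-D3(BJ)/def2-SVP gives a barrier, counted from the reactant at its lowest located minimum, that is 5.5 kcal/mol higher, in electronic energy in the gas phase.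

Where does the step lead? In the calculation it ends with a -26.0 kcal/mol reaction energy at ωB97M-V/def2-TZVP//B3LYP-D3(BJ)/def2-SVP in the gas phase, in electronic energy, between the reactant and the product, each at its lowest located minimum. The blind forecast of -17.0 kcal/mol for the reaction energy in electronic energy between the reactant and the product, each at its lowest located minimum at ωB97M-V/def2-TZVP//B3LYP-D3(BJ)/def2-SVP in the gas phase proved 9.0 kcal/mol too high. The computed path spans a -26.2 kcal/mol reaction energy at ωB97M-V/def2-TZVP//B3LYP-D3(BJ)/def2-SVP in the gas phase, in electronic energy, between the minima at the two ends of the path. The same path spans a -27.7 kcal/mol reaction energy at B3LYP-D3(BJ)/def2-SVP in the gas phase, in electronic energy, between the minima at the two ends of the path.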